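`F[B-:7](F)([CH2:4][CH:2]=[CH2:8])[N+:9](Cc1ccco1)=[CH2:3]`

Two fluorines and the allyl group sit on boron B7 in the reactant, `F[B-:7](F)([CH2:4][CH:2]=[CH2:8])[N+:9](Cc1ccco1)=[CH2:3]`, and next to B7 stands N9, which carries a furan ring through a methylene group and is double-bonded to the imine carbon C3, a methylene carbon. The product is `F[B:7](F)[N:9](Cc1ccco1)[CH2:3][CH2:8][CH:2]=[CH2:4]`. As drawn, from left to right, this step is a transfer of the allyl group from boron to the imine carbon within the adduct of an allylborane with an imine, over a ring of six, giving an aminoborane.

What is the reactant as drawn? B7 has four bonds, to the two fluorines, C4 and N9, and bears a formal negative charge. N9 bears a formal positive charge. The allyl group is joined to B7 through its methylene carbon C4, and its double bond runs from C2 to the terminal carbon C8.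

What is the product as drawn? B7 has three bonds, to the two fluorines and N9, and neither B7 nor N9 bears a formal charge. The chain on N9 ends in a terminal alkene.

Which bonds change? C8-C3 forms and C4-B7 breaks. C8-C2 drops to a single bond, C2-C4 rises to a double bond, and N9-C3 drops to a single bond.

What shape do the reacting atoms take? At the saddle point, their ring is a boat.

Barriers are told in electronic energy, at B3LYP-D3(BJ)/def2-SVP; a solvent model enters by single points alone, on the geometries optimised in the gas phase; a barrier is counted from the reactant at its lowest located minimum. The barrier of this step is 10.2 kcal/mol in the gas phase, 13.9 kcal/mol in a conductor-like polarizable continuum model of acetonitrile, a shift of +3.7 kcal/mol with the change of medium. Looking at all 81 counted steps of this class, a median shift of +2.1 kcal/mol is found, and a span of +0.9 kcal/mol to +3.2 kcal/mol for eight of ten; this step, itself counted, lies above that span. As for a further step of this class, add 2.1 kcal/mol to the value in the gas phase, and the result estimates that step's barrier in the conductor-like model of acetonitrile, the margin being 1.2 kcal/mol (so far does the span reach from its median); that margin is on the change of medium alone; more than half of the median shift is margin here (1.2 kcal/mol of 2.1 kcal/mol): the direction carries to a further step, the size much less so. Taking this step as the case, 10.2 kcal/mol plus 2.1 kcal/mol is 12.3 kcal/mol; the barrier computed in the conductor-like model of acetonitrile is 13.9 kcal/mol; the gap, 1.6 kcal/mol, lies outside the margin; without the 2.1 kcal/mol of the rule the gap is 3.7 kcal/mol.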